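Which bonds do you have to make and break here, going by the atom labels? Read them off the reaction: `N/[C:3](N[CH:4]=O)=[CH:9]\O>>N[C:3]1([CH2:9]O)N[C:4]1=O`. The steps classed with this one are steps that start from one molecule, taken from a public data set and computed anew; they share one pattern of bonds with it: a carbon-carbon bond forms, a carbon-hydrogen bond forms, a carbon-hydrogen bond breaks and a carbon-carbon double bond becomes a single bond. In the steps of one class the same bonds change and the same ones share an atom; the members have at most 9 non-hydrogen atoms. What is the reactant? It is an enol that carries a formamide unit. What sits on the reacting atoms? C3 and C9 share the carbon-carbon double bond, and C9 bears a hydroxyl group and one hydrogen. C3 bears an amino group and the nitrogen of the formamide unit. That nitrogen carries one hydrogen and links C3 to C4, the formyl carbon, which bears the carbonyl oxygen and H4. What do you have to do to this molecule? You make two bonds: C9-H4 forms and C3-C4 forms. You break one: C4-H4 breaks. C3-C9 drops to a single bond. H4 starts on C4 and ends on C9. At the saddle point the reacting atoms form a ring of four atoms. And the product? What is new in it is a three-membered lactam ring made of C3, the nitrogen and C4. C3 now bears the amino group and a hydroxymethyl arm, and C9 is the carbon of that arm, with two hydrogens and the hydroxyl group. Counted from the minimum at the reactant end of the path: electronic energies, gas phase, geometries from B3LYP-D3(BJ)/def2-SVP throughout. This step's barrier reads 94.7 kcal/mol at M06-2X/def2-TZVP and 94.8 kcal/mol at ωB97M-V/def2-TZVP, a move by +0.1 kcal/mol. Eight of ten of the 53 steps of its class computed alike show a move between -2.0 kcal/mol and +0.8 kcal/mol, with a median of -0.5 kcal/mol: this step lies inside that span. The class's median move is small, -0.5 kcal/mol, so it is the allowance that counts; the barrier at ωB97M-V/def2-TZVP of a next step computed alike is estimated by its barrier at M06-2X/def2-TZVP with the class's median added, give or take 1.5 kcal/mol: it held in eight of ten or more of these steps. For this step the sum of 94.7 kcal/mol and the median is 94.2 kcal/mol; the barrier at ωB97M-V/def2-TZVP is 94.8 kcal/mol, 0.6 kcal/mol away, within the allowance; without the median the distance is 0.1 kcal/mol; here the barrier at M06-2X/def2-TZVP taken as it is lies nearer than the sum. This step is itself among the 53 steps counted.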